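Start with the bonds that have to be made and broken, and read them off the labelled atoms of the reaction: `CC[C:1](C)=[N+:7]=[N-:3].FC(F)(F)[C:2]#[CH:8]>>CC[C@:1]1(C)[N:7]=[N:3][C:2](C(F)(F)F)=[CH:8]1`. As drawn, from left to right, this step is a 1,3-dipolar cycloaddition of a diazo compound to an alkyne.

So which bonds are new? There are two: C1-C8 forms, and N3-C2 forms. And which bonds are lost? None, as drawn: every bond of the two reactants is still there in the product, some with a changed order. Where do those changes fall? C1-N7 drops to a single bond. C8-C2, the triple bond of the alkyne, drops to a double bond. N7-N3 is drawn as a double bond on both sides of the arrow.

Now look at what the reacting atoms bear. What does C1 carry in the diazo compound? It has a methyl group and an ethyl group beside N7, and it has no hydrogen. N7 stands in the middle of the chain of C1, N7 and N3 with a formal positive charge, and N3 stands at its end with a formal negative charge. And the alkyne? C2 carries the trifluoromethyl group, and C8, at the end of the chain, carries a hydrogen.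

Which atom meets which? C1, with its methyl and ethyl groups, bonds to C8, the carbon with the hydrogen. N3, the end of the diazo chain, bonds to C2, the carbon with the trifluoromethyl group.

What do you get? The product is `CC[C@:1]1(C)[N:7]=[N:3][C:2](C(F)(F)F)=[CH:8]1`, with a ring of five atoms that runs C1, N7, N3, C2, C8. Count the neighbours: C1 goes from three to four, namely the methyl group, the ethyl group, N7 and C8, and it is drawn as a stereocentre. N3 goes from one neighbour to two. Neither nitrogen bears a formal charge in the product. The trifluoromethyl group stays on C2, now next to N3, and the hydrogen stays on C8, now next to C1.

At the saddle point, the reacting atoms C1, C8, C2, N3 and N7 form a ring of five atoms.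

How far a bond has come means the share that it has made of its change in Wiberg bond order between the path's two ends; energies are electronic, at B3LYP-D3(BJ)/def2-SVP, in the gas phase, counted from the complex of the two partners. 8.5 kcal/mol is the barrier, -56.2 kcal/mol the reaction energy. The saddle point has C1-C8 at 2.26 Å (bond order 0.27) and N3-C2 at 2.41 Å (bond order 0.19). At the saddle point the two forming bonds have come 22% of their way on the mean; its class, 233 steps computed alike, has a median of 27%, with eight of ten from 23% to 30%: this step lies at the lower edge of that span, within a point of its end. Of these steps the half with a reaction energy of -44.0 kcal/mol or under has its saddle points at a median of 25%, the other half at 28%: in this class the bonds have come less far at the saddle points of the more downhill steps; this step is of the more downhill half. Three classes computed alike, in the order of their median reaction energies, each with that median and with the median of how far the bonds have come at its saddle points: this step's class, 233 steps: -44.0 kcal/mol, 27%; a hetero-Diels-Alder reaction of a diene with a heterodienophile, 614 steps: -15.4 kcal/mol, 43%; a 1,5-shift of an acyl group between the two oxygens of an enol ester of a 1,3-dicarbonyl compound, 73 steps: +0.3 kcal/mol, 50%. On a next step of this step's class allow for 4 points to either side of the class's median: eight of ten or more of its steps lie within that; less far the more downhill that next step is.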